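Student: If a paper quotes one barrier for this ring closure, how much does that number depend on the level at which it was evaluated?

Tutor: Begin with the bonds. In `C/[CH:7]=[CH:2]/[C:4](N)=[CH:8]/N` the chain runs C7, C2, C4, C8. C7 carries the methyl group, C4 and C8 each carry an amino group, and the product is `C[C@H:7]1[C@H:8](N)[C:4](N)=[CH:2]1`. One new bond, C8-C7, forms and joins the two ends of the chain. C4-C8 drops to a single bond. C2-C7 drops to a single bond. Between them, C4-C2 rises to a double bond. So two double bonds are given up, one double bond and one single bond are made, and the open chain becomes a ring. At the saddle point the reacting atoms form a ring of four atoms, namely C7, C2, C4 and C8.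

The saddle point and the minima on both sides of it were optimised at B3LYP-D3(BJ)/def2-SVP, and every other level is a single point on those structures. Before any energy, the convention: unless something else is named, an energy here is an electronic energy at B3LYP-D3(BJ)/def2-SVP in the gas phase, and a barrier is counted from the minimum at the reactant end of the path.

Now the open questions. How high is the climb to this saddle point at the level that gave the geometries? What does each of the other levels give for the same climb? What does the dispersion term contribute by itself?

For the barriers, with the saddle point and the minima on both sides kept as optimised at B3LYP-D3(BJ)/def2-SVP, the barrier in electronic energy above the minimum at the reactant end of the path in the gas phase comes to 33.6 kcal/mol at B3LYP-D3(BJ)/def2-SVP, 34.2 kcal/mol at B3LYP/def2-SVP, 36.0 kcal/mol at M06-2X/def2-TZVP and 34.9 kcal/mol at ωB97M-V/def2-TZVP.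

The reaction energies deserve a paragraph of their own, in the same order of levels. The calculation gives a 9.8 kcal/mol reaction energy in electronic energy between the minima at the two ends of the path at B3LYP-D3(BJ)/def2-SVP in the gas phase. With the dispersion term left out it gives a 10.4 kcal/mol reaction energy in electronic energy between the minima at the two ends of the path at B3LYP/def2-SVP//B3LYP-D3(BJ)/def2-SVP in the gas phase. Next comes an 8.7 kcal/mol reaction energy in electronic energy between the minima at the two ends of the path at M06-2X/def2-TZVP//B3LYP-D3(BJ)/def2-SVP in the gas phase. The remaining level gives a 6.7 kcal/mol reaction energy in electronic energy between the minima at the two ends of the path at ωB97M-V/def2-TZVP//B3LYP-D3(BJ)/def2-SVP in the gas phase.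

Then the shifts of the barrier. As for dispersion, at B3LYP-D3(BJ)/def2-SVP, in electronic energy, the D3(BJ) dispersion term moves the barrier, counted from the minimum at the reactant end of the path, by 0.6 kcal/mol, which counts as about the same. Turning to the next level, set against B3LYP-D3(BJ)/def2-SVP, M06-2X/def2-TZVP//B3LYP-D3(BJ)/def2-SVP raises the barrier, counted from the minimum at the reactant end of the path, by 2.4 kcal/mol, both in electronic energy in the gas phase. Finally, set against B3LYP-D3(BJ)/def2-SVP, ωB97M-V/def2-TZVP//B3LYP-D3(BJ)/def2-SVP raises the barrier, counted from the minimum at the reactant end of the path, by 1.3 kcal/mol, both in electronic energy in the gas phase.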